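Student: If I see only the two drawn structures, how near can I get to the barrier and to the look of the transition state for this ring opening?

Let us begin with what a forecaster could see. The reactant is `C1[C@@H]2O[C@H:7]3[C@@H]2[C@H:9]3[O:6]1` and the product is `C1[C@@H]2O[CH2:7][C@@H]2[C-:9]=[O+:6]1`. In the reactant C7, C9 and one further carbon make up a three-membered ring. C9 carries H9 and is bonded to the ring oxygen O6, while C7 is bonded to the other ether oxygen. Three bonds were given as changing in the drawing: C9-C7 breaks, C9-H9 breaks, and C7-H9 forms. The product is drawn with a formal negative charge on C9, a formal positive charge on O6 and a double bond between them; C9 has only two neighbours left, and C7 has become a methylene carbon. The reacting atoms C7, H9 and C9 form a ring of three atoms at the saddle point.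

From this the forecaster reasoned as follows. Read backwards, the step would be a divalent carbon inserting into a bond between carbon and hydrogen, so the forward barrier should be the energetic cost of reaching the product plus a small extra amount for that reverse insertion. Opening the small fused rings was expected to reduce the cost, and O6 was expected to stabilise the divalent C9 by lending a lone pair. Even so, the forecaster expected the step to cost a good deal of energy, with the barrier sitting only slightly above the product. From that came the guess on position: a transition state that should look like the product, late on the path. The hydrogen should then already be largely attached to C7, at a distance somewhat stretched beyond its final value, and the carbon-carbon bond of the three-membered ring should be substantially stretched toward cleavage.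

Now to the calculation. Geometry, frequencies, bond orders and charges come from B3LYP-D3(BJ)/def2-SVP in the gas phase. At this level the path runs in one stage. The reactant end shows C9-C7 measuring 1.52 Å at the reactant end of the path and C9-H9 measuring 1.09 Å. The saddle point has C7-H9 at 1.43 Å and C9-H9 at 1.31 Å and C9-C7 at 1.99 Å at the transition state. For the hydrogen, which sits between the two carbons, the Wiberg bond order (IAO basis) of C7-H9 at the transition state, 0.36, is smaller than that of C9-H9, 0.55. So the hydrogen is still held more by C9, against the guess that it would already be largely attached to C7. The ring bond is described by a Wiberg bond order (IAO basis) of 0.45 for C9-C7 at the transition state, and the bond to oxygen by a Wiberg bond order (IAO basis) of 1.17 for O6-C9. How much of the change has happened can be put in a single figure: the model gives a mean progress of 44% over the three forming and breaking bonds (by Wiberg bond order). The charges answer the question whether the hydrogen travels as a charged particle: one finds H9 carrying an IAO charge of 0.15 e at the reactant end of the path and H9 carrying an IAO charge of 0.15 e at the transition state. For the carbon that it leaves, the same scheme gives C9 carrying an IAO charge of 0.05 e at the reactant end of the path and C9 carrying an IAO charge of -0.07 e at the transition state.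

Then the energies. This level of theory gives a barrier of 50.2 kcal/mol in electronic energy above the minimum at the reactant end of the path, and for the whole step a reaction energy of 18.9 kcal/mol in electronic energy. At this level the saddle point thus lies further above the product than the forecaster expected.

With that you can go through the guesses one at a time. On the energy: the forecast of 45.0 kcal/mol for the barrier in electronic energy came out 5.2 kcal/mol too low. On where the saddle point lies along the path: the blind forecast that the transition state would be late does not hold: the transition state is central. On the distance from the hydrogen to its new carbon: the blind forecast of 1.30 Å for C7-H9 at the transition state came out 0.13 Å too short, which counts as a hit. On the opening ring bond: the forecast of 2.00 Å for C9-C7 came out 0.01 Å too long, which counts as a hit.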